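`Cl[C:8]#[N+:7][N-:1]c1ccccc1.CCC[CH:4]=[CH2:9]`

The ring to watch has five atoms: C8, N7, N1, C4 and C9. Here is the reaction as drawn: `Cl[C:8]#[N+:7][N-:1]c1ccccc1.CCC[CH:4]=[CH2:9]>>CCC[C@@H:4]1[N:1](c2ccccc2)[N:7]=[C:8](Cl)[CH2:9]1`. The step drawn here, read from left to right, is a 1,3-dipolar cycloaddition of a nitrile imine to an alkene. In the left-hand molecule C8 carries the chlorine and a triple bond to N7, N7 carries the plus charge, and N1 carries the minus charge and the phenyl group. In the alkene, C9 is the methylene end and C4 carries the propyl chain. Those four end atoms are the ones to pair up: C8 is joined to C9 on the right of the arrow, and N1 to C4, so the ring closes. N7 stands between C8 and N1, bonded to both on each side of the arrow. Two bonds form, C8-C9 and N1-C4. C9-C4 drops to a single bond, and C8-N7 is drawn triple on the left and double on the right. The chlorine stays on C8, the phenyl group on N1 and the propyl chain on C4.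

Some questions come out of that drawing, and I take each where the path meets it. Before the path itself, the terms: energies are given in electronic energy at B3LYP-D3(BJ)/def2-SVP in the gas phase and a barrier is counted from the complex of the two partners, unless something else is named. Bond orders are Wiberg bond orders in the IAO basis.

Start with the two pairs of end atoms, C8 with C9 and N1 with C4. At 25% of the stretch of the path in which the bonds change, the electronic energy at B3LYP-D3(BJ)/def2-SVP in the gas phase is 3.5 kcal/mol above the complex of the two partners, with C8-C9 at 2.42 Å (bond order 0.18), N1-C4 at 2.68 Å (0.12).

How high is the climb from the complex of the two partners? The calculation puts it at a 3.5 kcal/mol barrier in electronic energy above the complex of the two partners at B3LYP-D3(BJ)/def2-SVP in the gas phase. Beside that stands a 6.9 kcal/mol barrier in electronic energy above the complex of the two partners at ωB97M-V/def2-TZVP//B3LYP-D3(BJ)/def2-SVP in the gas phase.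

Where does the transition state lie? The transition state comes at 27% of the stretch of the path in which the bonds change. How far have the changing bonds come at that point? Judged by how far the bond changes have come at the transition state, 16% on average (under 40% early, over 60% late), the transition state is early; the per cent of the stretch says where it lies on the way, which is another measure. Along the path the bonds change in one stage.

Now return to the two pairs, C8 with C9 and N1 with C4. At 50% of the stretch of the path in which the bonds change, the electronic energy at B3LYP-D3(BJ)/def2-SVP in the gas phase is 2.5 kcal/mol below the complex of the two partners, with C8-C9 at 2.00 Å (bond order 0.57), N1-C4 at 2.40 Å (0.36). The path goes on beyond the point at 50% of that stretch: the energy there is still 63.5 kcal/mol above the minimum at the product end of the path. The calculation gives a reaction energy of -66.0 kcal/mol in electronic energy between the minima at the two ends of the path at B3LYP-D3(BJ)/def2-SVP in the gas phase.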